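Start with what sits on the reacting carbons in `C1[CH:8]=[CH:9][CH:2]=[CH:7]1.COC(=O)[C:3]#[C:6]C(F)(F)F>>COC(=O)[C:3]1=[C:6](C(F)(F)F)[C@@H:7]2C[C@H:8]1[CH:9]=[CH:2]2`. On the alkyne, C3 carries the ester group and C6 carries the trifluoromethyl group, and neither end of the triple bond holds a hydrogen. On the diene, the end carbons C8 and C7 each hold one hydrogen, and the ring methylene links them to each other. Reading across to the product, C8-C3 and C7-C6 are the new bonds. C8-C9 and C2-C7 drop to single bonds, C9-C2 rises to a double bond, and the triple bond C3-C6 drops to a double bond. The ring methylene ends up as a one-carbon bridge between C7 and C8.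

The step drawn here, read from left to right, is a Diels-Alder reaction with an alkyne as the dienophile. Turning an acyl group about its bond to the alkyne carbon can give more than one saddle point, and only one of them is given here, so its barrier is not shown to be the lowest; in a check of twelve reactions of ester and ketone alkynes (b3lyp-d3bj with def2-svp, three starts each, one group turned) two or three were found, the next about as high as the lowest on ten.

The saddle point of this step was optimised at B3LYP-D3(BJ)/def2-SVP in the gas phase, and there the reacting atoms form a ring of six atoms. The minima on both sides come from that level too, and every other level here is a single point on those geometries. What does the barrier come to for this pair? How far does that number differ from one level to the next? And how far does the reaction energy differ?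

Unless the sentence names something else, read every energy as electronic energy at B3LYP-D3(BJ)/def2-SVP in the gas phase and every barrier as measured from the separated molecules.

Begin with a change of basis set alone: going from B3LYP-D3(BJ)/def2-SVP to B3LYP-D3(BJ)/def2-TZVP//B3LYP-D3(BJ)/def2-SVP, in electronic energy in the gas phase, raises the barrier, counted from the separated molecules, by 3.5 kcal/mol. Next in line, going from B3LYP-D3(BJ)/def2-SVP to M06-2X/6-311+G(d,p)//B3LYP-D3(BJ)/def2-SVP, in electronic energy in the gas phase, raises the barrier, counted from the separated molecules, by 3.1 kcal/mol. Then, going from B3LYP-D3(BJ)/def2-SVP to ωB97X-D/6-311+G(d,p)//B3LYP-D3(BJ)/def2-SVP, in electronic energy in the gas phase, raises the barrier, counted from the separated molecules, by 5.3 kcal/mol. Keeping that name and changing the basis set, going from B3LYP-D3(BJ)/def2-SVP to ωB97X-D/def2-TZVP//B3LYP-D3(BJ)/def2-SVP, in electronic energy in the gas phase, raises the barrier, counted from the separated molecules, by 7.5 kcal/mol. Finally, going from B3LYP-D3(BJ)/def2-SVP to PBE0-D3(BJ)/def2-SVP//B3LYP-D3(BJ)/def2-SVP, in electronic energy in the gas phase, lowers the barrier, counted from the separated molecules, by 2.1 kcal/mol.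

So what does a chemist actually read at each level? The geometry's own level has a barrier of 3.5 kcal/mol above the separated molecules, in electronic energy at B3LYP-D3(BJ)/def2-SVP in the gas phase. Taking the levels in the same order, the calculation starts with a barrier of 7.0 kcal/mol above the separated molecules, in electronic energy at B3LYP-D3(BJ)/def2-TZVP//B3LYP-D3(BJ)/def2-SVP in the gas phase. Then comes a barrier of 6.6 kcal/mol above the separated molecules, in electronic energy at M06-2X/6-311+G(d,p)//B3LYP-D3(BJ)/def2-SVP in the gas phase. The next entry is a barrier of 8.8 kcal/mol above the separated molecules, in electronic energy at ωB97X-D/6-311+G(d,p)//B3LYP-D3(BJ)/def2-SVP in the gas phase. After that stands a barrier of 11.0 kcal/mol above the separated molecules, in electronic energy at ωB97X-D/def2-TZVP//B3LYP-D3(BJ)/def2-SVP in the gas phase. The final level has a barrier of 1.4 kcal/mol above the separated molecules, in electronic energy at PBE0-D3(BJ)/def2-SVP//B3LYP-D3(BJ)/def2-SVP in the gas phase, alongside a barrier of 9.0 kcal/mol above the complex of the two partners, in electronic energy at PBE0-D3(BJ)/def2-SVP//B3LYP-D3(BJ)/def2-SVP in the gas phase. One caution: in a basis of this size each partner borrows the other's basis functions once the two are close, which lowers the complex and the transition state by a few kcal/mol against the separated molecules (basis-set superposition).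

Now the reaction energies, level by level in that same order. The geometry's own level has a -47.3 kcal/mol reaction energy between the separate, relaxed molecules of the two sides, in electronic energy at B3LYP-D3(BJ)/def2-SVP in the gas phase. Next stands a -39.0 kcal/mol reaction energy between the separate, relaxed molecules of the two sides, in electronic energy at B3LYP-D3(BJ)/def2-TZVP//B3LYP-D3(BJ)/def2-SVP in the gas phase. Then comes a -47.1 kcal/mol reaction energy between the separate, relaxed molecules of the two sides, in electronic energy at M06-2X/6-311+G(d,p)//B3LYP-D3(BJ)/def2-SVP in the gas phase. The entry after it is a -47.9 kcal/mol reaction energy between the separate, relaxed molecules of the two sides, in electronic energy at ωB97X-D/6-311+G(d,p)//B3LYP-D3(BJ)/def2-SVP in the gas phase. The step then shows a -45.0 kcal/mol reaction energy between the separate, relaxed molecules of the two sides, in electronic energy at ωB97X-D/def2-TZVP//B3LYP-D3(BJ)/def2-SVP in the gas phase. The final level has a -57.3 kcal/mol reaction energy between the separate, relaxed molecules of the two sides, in electronic energy at PBE0-D3(BJ)/def2-SVP//B3LYP-D3(BJ)/def2-SVP in the gas phase.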